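`CC[N+:1](=[CH2:2])[C-:4](C#N)[C:9](C1CCCC1)=[O:7]>>CC[N:1]1[CH2:2][O:7][C:9](C2CCCC2)=[C:4]1C#N`

`CC[N+:1](=[CH2:2])[C-:4](C#N)[C:9](C(OC)OC)=[O:7]>>CC[N:1]1[CH2:2][O:7][C:9](C(OC)OC)=[C:4]1C#N`

The two reactions drawn here belong to one class: read from left to right, each is a ring closure of an acyl azomethine ylide to a 4-oxazoline.

The one change between the two structures is the group on C9: the cyclopentyl member has a cyclopentyl ring there, and the dimethoxymethyl member has a carbon bearing two methoxy groups and one hydrogen. Everything else is the same in both reactants. N1 carries an ethyl group and a positive formal charge, and it is doubly bonded to the methylene carbon C2. N1 is also bonded to C4, which carries a negative formal charge, a cyano group and the acyl carbon C9. C9 is doubly bonded to the oxygen O7. In both reactions the one new bond is C2-O7, and no bond breaks outright. In the same step C9-O7 drops to a single bond, C4-C9 rises to a double bond and N1-C2 drops to a single bond. The changed group is bonded directly to C9, an atom that gives up its double bond to O7 and takes one to C4. Each product is neutral and has a five-membered ring of one nitrogen, one oxygen and three carbons. It keeps the ethyl group on N1, the cyano group on C4 and the changed group on C9.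

The barriers are given in electronic energy, all of them at B3LYP-D3(BJ)/def2-SVP; the two barriers have the same kind of zero: the reactant at its lowest located minimum; both media use one set of geometries, optimised in the gas phase; two barriers that lie 1.0 kcal/mol or less apart count as too close to call.

In the gas phase the calculation gives 10.0 kcal/mol for the cyclopentyl member and 8.3 kcal/mol for the dimethoxymethyl member; between the two lies a gap of 1.7 kcal/mol, the dimethoxymethyl member being the lower.

The cyclopentyl member's barrier stands at 10.4 kcal/mol and the dimethoxymethyl member's at 9.7 kcal/mol in a conductor-like polarizable continuum model of acetonitrile; at 0.7 kcal/mol apart the two are too close to call.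

The cyclopentyl member's barrier moves by +0.4 kcal/mol from the gas phase to the conductor-like model of acetonitrile, the dimethoxymethyl member's by +1.4 kcal/mol; the dimethoxymethyl member's barrier less the cyclopentyl member's makes a gap of -1.7 kcal/mol before the change and of -0.7 kcal/mol after, a move of 1.0 kcal/mol.

Taking the counted pairs of the class together, 30 pairs of 33 reactions, by size, the median move is 0.9 kcal/mol for a barrier and 0.4 kcal/mol for a gap, and eight gaps of ten move by 0.8 kcal/mol or less; 16 of the pairs have a gap that is called in the gas phase: in the conductor-like model of acetonitrile the order is kept in 14 of these, turned round in none and too close to call in 2; the class's count takes in this pair too.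

As for a further pair of this class, the estimate of the gap in the conductor-like model of acetonitrile is the gap in the gas phase, to within 0.8 kcal/mol in eight cases of ten; against a gap's 0.4 kcal/mol, a barrier's own median move is 0.9 kcal/mol: twice as much or more; none of these numbers says how accurate the continuum model is.

The gap of this pair moves by 1.0 kcal/mol, which lies beyond the 0.8 kcal/mol that covers eight cases of ten; the dimethoxymethyl member has the lower barrier in the gas phase; in the conductor-like model of acetonitrile the two are too close to call.

How often such an estimate holds was counted on some computed cases of the class; for further cases it may hold less often.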